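The ethyl member: `CC[C:8]#[N+:7][O-:1].C[C:6]1=[CH:2]C1>>CC[C:8]1=[N:7][O:1][C@@:6]2(C)C[C@@H:2]12`. The 3-fluorophenyl member: `Fc1cccc([C:8]#[N+:7][O-:1])c1.C[C:6]1=[CH:2]C1>>C[C@@:6]12C[C@@H:2]1[C:8](c1cccc(F)c1)=[N:7][O:1]2`. The two reactions shown share their class: either one, taken from left to right as drawn, is a 1,3-dipolar cycloaddition of a nitrile oxide to an alkene.

The single change between the two structures is the group on C8: an ethyl group in the ethyl member, a 3-fluorophenyl group in the 3-fluorophenyl member. On the left-hand side of each reaction stand two molecules. One is the nitrile oxide, a chain of C8, N7 and O1 with a triple bond between C8 and N7, a positive formal charge on N7 and a negative one on O1. The other, the same in both members, is a three-membered carbon ring with a double bond between C2 and C6 and a methyl group on C6. On the right-hand side stands one molecule. It has two bonds that the left-hand side lacks: C8-C2 and O1-C6. These close a five-membered ring of C8, N7, O1, C6 and C2, which shares the C2-C6 edge with the three-membered ring. No bond is gone entirely: C8-N7 drops to a double bond, C2-C6 drops to a single bond, and the formal charges are gone. The changed group stands on C8 on each side, so it sits directly on an atom whose bonds change.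

The structures of reactants and products were optimised once, at B3LYP-D3(BJ)/def2-SVP, and their harmonic frequencies come from that level too; lower means further towards the negative; at 1.0 kcal/mol or less apart, two reaction energies are too close to call; the reaction energies compared come from the single level B3LYP-D3(BJ)/def2-SVP, for the gas phase; one definition serves both members: right-hand side less left-hand side, taken between the separate, relaxed molecules of the two sides; the conditions behind a free energy are an ideal gas at 1 atm for each molecule, and 298.15 K; a product that is one molecule has less free motion than the two reactants had, and only the free energy counts that loss of entropy. The ethyl member's reaction energy in electronic energy amounts to -67.6 kcal/mol, the 3-fluorophenyl member's to -69.0 kcal/mol; the two differ by 1.4 kcal/mol, with the 3-fluorophenyl member the lower. The reaction energies in free energy are -49.1 kcal/mol (the ethyl member) and -50.3 kcal/mol (the 3-fluorophenyl member); the difference comes to 1.2 kcal/mol, and the lower value belongs to the 3-fluorophenyl member. The difference, the 3-fluorophenyl member's reaction energy less the ethyl member's, is itself a reaction energy: that of a formal exchange, the 3-fluorophenyl member's reaction run forwards and the ethyl member's run backwards. On going from electronic energy to free energy the reaction energy of the ethyl member shifts by +18.5 kcal/mol, the one of the 3-fluorophenyl member by +18.7 kcal/mol: the difference goes from -1.4 kcal/mol to -1.2 kcal/mol, a change of 0.2 kcal/mol. For this class the count runs over 865 pairs, which draw on 961 reactions: 0.5 kcal/mol is the median size of a difference's change, 17.2 kcal/mol that of a reaction energy's shift; in eight pairs out of ten the change is 1.0 kcal/mol or less; a lower member is named in electronic energy in 624 pairs; in free energy that member stays lower in 553, gives way in none, and the call is too close in 71; this pair is part of that count. For a pair of the class that was not counted, take the difference as it stands in electronic energy and use that value in free energy: eight pairs out of ten stay within 1.0 kcal/mol; in 553 of the 624 ranked pairs the lower member stays the same; for a single reaction energy the median shift is 17.2 kcal/mol, two times the difference's 0.5 kcal/mol or more; agreement between the two settings is counted; the accuracy of the harmonic treatment is a separate matter. This pair: a change of 0.2 kcal/mol in the difference, within the 1.0 kcal/mol that covers eight pairs in ten; the ranking is the same both times: the 3-fluorophenyl member lies lower in electronic energy and in free energy.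

How often such an estimate holds was counted on some computed cases of the class; for further cases it may hold less often.

On the same geometries the more reliable ωB97M-V/def2-TZVP gives electronic reaction energies of -74.2 kcal/mol for the ethyl member and -76.0 kcal/mol for the 3-fluorophenyl member.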